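`C[Se@@:1]([CH2:8][C:9](c1ccc(Cl)cc1)=[CH2:2])=[O:7]`

The bonds of this step change within a ring of five atoms: Se1, O7, C2, C9 and C8. The reaction under discussion is `C[Se@@:1]([CH2:8][C:9](c1ccc(Cl)cc1)=[CH2:2])=[O:7]>>C[Se:1][O:7][CH2:2][C:9](c1ccc(Cl)cc1)=[CH2:8]`. As drawn, from left to right, this step is a [2,3]-sigmatropic rearrangement of an allylic sulfoxide or selenoxide (the Mislow-Evans type).

On the left of the arrow, Se1 carries a methyl group, a double bond to O7 and a single bond to the methylene carbon C8. C8 is joined to C9, which bears a chlorophenyl group and a double bond to the terminal carbon C2. On the right, O7 stands between Se1 and C2, C2 is a methylene carbon joined to C9, and C9 carries a double bond to C8. The methyl group stays on Se1 and the chlorophenyl group stays on C9 on both sides of the arrow. Read from the drawing alone, C2-O7 forms and C8-Se1 breaks. Within the same ring, C9-C8 rises to a double bond, C2-C9 drops to a single bond and Se1-O7 drops to a single bond. Se1 ends up bonded to its methyl group and O7, with C8 no longer attached.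

The drawing fixes these changes and leaves the energies and distances along the way open; those belong to the calculation. Unless something else is named, an energy here is an electronic energy at B3LYP-D3(BJ)/def2-SVP in the gas phase, and a barrier is counted from the minimum at the reactant end of the path. Bond orders are Wiberg bond orders in the IAO basis. The path has a single stage.

The two bonds to watch along the path are C2-O7 and C8-Se1. 25% into the stretch of the path in which the bonds change, the electronic energy at B3LYP-D3(BJ)/def2-SVP in the gas phase stands at 5.4 kcal/mol above the minimum at the reactant end of the path; C2-O7 is 2.44 Å long (bond order 0.13), C8-Se1 is 2.23 Å long (0.65).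

Where does the transition state lie on this path? The transition state lies at 48% of the stretch of the path in which the bonds change. How far have the forming and breaking bonds come there? The two forming and breaking bonds have made 39% of their change in bond order at the transition state, on average: by that measure (under 40% early, over 60% late) it is early; where it lies on the way, in per cent of the stretch, is another measure. How high is this transition state? The calculation finds a barrier of 8.8 kcal/mol in electronic energy above the minimum at the reactant end of the path at B3LYP-D3(BJ)/def2-SVP in the gas phase. Beside it stands a barrier of 16.5 kcal/mol in electronic energy above the minimum at the reactant end of the path at ωB97M-V/def2-TZVP//B3LYP-D3(BJ)/def2-SVP in the gas phase.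

The next atoms to look at are C2 and O7, and with them C8 and Se1. 76% into the stretch of the path in which the bonds change, the electronic energy at B3LYP-D3(BJ)/def2-SVP in the gas phase stands at 0.5 kcal/mol below the minimum at the reactant end of the path; C2-O7 is 1.63 Å long (bond order 0.78), C8-Se1 is 2.67 Å long (0.17). At 76% of that stretch the path is not yet at its end: the energy there lies 19.0 kcal/mol above the minimum at the product end of the path. The step shows a -19.5 kcal/mol reaction energy in electronic energy between the minima at the two ends of the path at B3LYP-D3(BJ)/def2-SVP in the gas phase. B3LYP-D3(BJ)/def2-SVP puts this step's reaction energy too low: on the same geometries ωB97M-V/def2-TZVP gives -14.9 kcal/mol.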